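In the reactant `C/N=C(\C)OC`, drawn with labels as `CO/[C:9](=[N:2]/[CH3:5])[CH3:6]`, the carbon C9 carries three things: a methoxy group, a methyl group whose carbon is C6, and a double bond to the nitrogen N2. The nitrogen in turn bears a second methyl group, with carbon C5. The hydrogen H6 sits on C6 and the hydrogen H5 on C5. The products are `[CH2:5]=[N:2][C:9](=[CH2:6])OC` and `[H][H]`. To get there, C6-H6 breaks, C5-H5 breaks, and H5-H6 forms. In the drawn skeleton C9-C6 rises to a double bond, C9-N2 drops to a single bond, and N2-C5 rises to a double bond. The atoms H5, C5, N2, C9, C6 and H6 close a ring of six atoms at the transition state.

From the structures alone, a forecaster expected all of this to happen in a single passage through that ring, with no intermediate. The forecaster reasoned that the lone pair on nitrogen would make H5 hydride-like and its bond to C5 the weaker of the two bonds to hydrogen. The forecaster thought that the methoxy group would help C6 release H6 as a proton-like hydrogen. It therefore expected the bond at C5 to stretch ahead of the bond at C6. The forecaster argued that two strong bonds to hydrogen would have to be stretched before the new bond between the hydrogens gave anything back, so it expected a costly step. The forecaster assumed an energetically unfavourable elimination, and it expected a transition state lying late on that ground.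

Two conventions are needed before the path can be followed. On the energies, barriers are counted from the minimum at the reactant end of the path; unless something else is named they are given in electronic energy, in the gas phase, at B3LYP-D3(BJ)/def2-SVP. On the bonds, bond orders are Wiberg bond orders in the IAO basis.

The place to look on the way up is the pair of hydrogens and the two carbons that hold them. The calculation gives that at 23% of the stretch of the path in which the bonds change the electronic energy at B3LYP-D3(BJ)/def2-SVP in the gas phase is 53.4 kcal/mol above the minimum at the reactant end of the path, with H5-H6 at 1.17 Å (bond order 0.23), C6-H6 at 1.41 Å (0.67), C5-H5 at 1.45 Å (0.66).

How high is the top, and where does it lie? The calculation gives a barrier of 66.5 kcal/mol in electronic energy above the minimum at the reactant end of the path at B3LYP-D3(BJ)/def2-SVP in the gas phase. On the same geometries, the second level gives a barrier of 73.3 kcal/mol in electronic energy above the minimum at the reactant end of the path at ωB97M-V/def2-TZVP//B3LYP-D3(BJ)/def2-SVP in the gas phase. On the height, the blind forecast of 66.0 kcal/mol for the barrier in electronic energy above the minimum at the reactant end of the path at B3LYP-D3(BJ)/def2-SVP in the gas phase came out 0.5 kcal/mol too low, which counts as a hit. As for the location, the transition state lies at 49% of the stretch of the path in which the bonds change. On the character of that point, the blind forecast that the transition state would be late holds: judged by how far the bond changes have come, the transition state is late.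

The next question concerns the two bonds to hydrogen at that point. According to the calculation, C5-H5 and C6-H6 are about equally far along at the transition state. The midpoints of their changes can be set side by side: C5-H5 is half changed at 34% of the stretch of the path in which the bonds change, and C6-H6 is half changed at 34% of that stretch. On the sequence, the blind forecast that C5-H5 would change before C6-H6 along the path does not hold: along the path C5-H5 and C6-H6 change together. On the shape of the path as a whole, the forecast that the path would run in one stage holds: along the path the bonds change in one stage.

What remains is the product end, where the thing to inspect is the separation of the two hydrogens from C5 and C6 and the energy that the system still holds. The calculation gives that at 98% of the stretch of the path in which the bonds change the electronic energy at B3LYP-D3(BJ)/def2-SVP in the gas phase is 56.7 kcal/mol above the minimum at the reactant end of the path, with H5-H6 at 0.79 Å (bond order 0.92), C6-H6 at 2.14 Å (0.05), C5-H5 at 2.25 Å (0.04).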